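Start with what the drawing of `O[CH:9]1[O:3][CH2:1][CH2:8]1` tells. It is a ring of four atoms: O3, C9, C8 and C1. C9 carries a hydroxyl group and is bonded to the ring oxygen O3 on one side and to the methylene carbon C8 on the other. C1 is a second methylene carbon, joined to O3 and to C8. The products are `[O:3]=[CH:9]O` and `[CH2:1]=[CH2:8]`, so the ring has to come apart across two opposite edges. C9-C8 breaks and C1-O3 breaks. In the same step C1-C8 rises to a double bond, and C9-O3 rises to a double bond as well. At the saddle point the reacting atoms form a ring of four atoms.

What has to be fixed before any energy can be quoted? The convention has to be fixed: barriers are counted from the minimum at the reactant end of the path; unless something else is named they are given in electronic energy, in the gas phase, at B3LYP-D3(BJ)/def2-SVP. The saddle point and the minima on both sides were optimised at that level, and every other level is a single point on those geometries.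

How much of the barrier hangs on the dispersion term? On this point, at B3LYP-D3(BJ)/def2-SVP, in electronic energy, the D3(BJ) dispersion term moves the barrier, counted from the minimum at the reactant end of the path, by 0.3 kcal/mol, which counts as about the same.

What does a change of level do to the barrier of this one step? For the first of the two remaining levels, in electronic energy in the gas phase, the change from B3LYP-D3(BJ)/def2-SVP to M06-2X/def2-TZVP//B3LYP-D3(BJ)/def2-SVP raises the barrier, counted from the minimum at the reactant end of the path, by 4.1 kcal/mol. For the second, in electronic energy in the gas phase, the change from B3LYP-D3(BJ)/def2-SVP to ωB97M-V/def2-TZVP//B3LYP-D3(BJ)/def2-SVP raises the barrier, counted from the minimum at the reactant end of the path, by 2.7 kcal/mol.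

Which numbers lie behind these shifts, then? For the opening of this ring, the barrier in electronic energy above the minimum at the reactant end of the path in the gas phase, always with the saddle point and the minima on both sides as optimised at B3LYP-D3(BJ)/def2-SVP, comes to 51.2 kcal/mol at B3LYP-D3(BJ)/def2-SVP, 51.5 kcal/mol at B3LYP/def2-SVP, 55.3 kcal/mol at M06-2X/def2-TZVP and 53.9 kcal/mol at ωB97M-V/def2-TZVP.

And what separates the two ends of the path? The geometry's own level yields a -9.6 kcal/mol reaction energy in electronic energy between the minima at the two ends of the path at B3LYP-D3(BJ)/def2-SVP in the gas phase. Leaving out the dispersion term gives a -10.6 kcal/mol reaction energy in electronic energy between the minima at the two ends of the path at B3LYP/def2-SVP//B3LYP-D3(BJ)/def2-SVP in the gas phase. Next comes a -6.1 kcal/mol reaction energy in electronic energy between the minima at the two ends of the path at M06-2X/def2-TZVP//B3LYP-D3(BJ)/def2-SVP in the gas phase. The remaining single points give a -6.8 kcal/mol reaction energy in electronic energy between the minima at the two ends of the path at ωB97M-V/def2-TZVP//B3LYP-D3(BJ)/def2-SVP in the gas phase.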